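`[CH:2]#[N+:9][CH2-:6].CC(C)(C)[C:8]#[CH:3]>>CC(C)(C)[C:8]1=[CH:3][CH2:6][N:9]=[CH:2]1`

`[CH:2]#[N+:9][CH2-:6].c1cncc([C:8]#[CH:3])c1>>c1cncc([C:8]2=[CH:3][CH2:6][N:9]=[CH:2]2)c1`

Read from left to right, both reactions drawn here are of one class: each is a 1,3-dipolar cycloaddition of a nitrile ylide to an alkyne.

The tert-butyl member and the 3-pyridyl member start from the same nitrile ylide, a chain of three heavy atoms: C2, a carbon with one hydrogen, is joined by a triple bond to N9, which carries a formal plus charge, and N9 is joined by a single bond to C6, a methylene end with a formal minus charge. The partner in each reaction is a terminal alkyne, with C3 as the end carbon bearing a hydrogen and C8 as the inner carbon. Two new bonds form, C2-C8 and C6-C3, and no bond breaks. C8-C3 drops to a double bond. The carbon-nitrogen triple bond of the ylide is drawn as a double bond in the product, and the formal charges are gone. The one change lies on C8, an atom that gains a bond: the tert-butyl member has a carbon bearing three methyl groups there, and the 3-pyridyl member has a pyridine ring, joined through a ring carbon that lies one carbon away from the ring nitrogen. Each product is an uncharged five-membered ring of four carbons and one nitrogen, with two double bonds, and it carries the group of its member.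

The zero of both barriers is the separated molecules; gaps of 1.0 kcal/mol or less are left uncalled; the kind of energy and the medium stay the same throughout: electronic energy, in the gas phase; one set of geometries, from B3LYP-D3(BJ)/def2-SVP, serves both levels.

For the tert-butyl member the barrier at B3LYP/def2-SVP is 13.1 kcal/mol, for the 3-pyridyl member it is 11.6 kcal/mol; between the two lies a gap of 1.5 kcal/mol, the 3-pyridyl member being the lower.

The tert-butyl member's barrier stands at 7.2 kcal/mol and the 3-pyridyl member's at 6.5 kcal/mol at B3LYP-D3(BJ)/def2-SVP; at 0.7 kcal/mol apart the two are too close to call.

Set against B3LYP/def2-SVP, B3LYP-D3(BJ)/def2-SVP moves the tert-butyl member's barrier by -5.9 kcal/mol and the 3-pyridyl member's by -5.1 kcal/mol; the 3-pyridyl member's barrier less the tert-butyl member's makes a gap of -1.5 kcal/mol before the change and of -0.7 kcal/mol after, a move of 0.8 kcal/mol.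

Taking the counted pairs of the class together, 242 pairs of 245 reactions, the sizes of the moves have these medians: 5.9 kcal/mol for a barrier, 0.7 kcal/mol for a gap; for eight of ten gaps the move is 2.1 kcal/mol or less; taken over the 137 pairs whose gap is called at B3LYP/def2-SVP: the same order at B3LYP-D3(BJ)/def2-SVP in 104, the other order in 15, too close to call in 18; this pair is among those counted.

Should a further pair of this class come up, the estimate of the gap at B3LYP-D3(BJ)/def2-SVP is the gap at B3LYP/def2-SVP, to within 2.1 kcal/mol in eight cases of ten; the barriers themselves move at least twice as far: 5.9 kcal/mol in the median against 0.7 kcal/mol; these numbers are on the change of level alone, not on how true either level is.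

This pair's gap moves by 0.8 kcal/mol, within the allowance of 2.1 kcal/mol; the order of the two is called at B3LYP/def2-SVP and too close to call at B3LYP-D3(BJ)/def2-SVP.

How often such an estimate holds was counted on some computed cases of the class; for further cases it may hold less often.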